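Bonds to make in `C[N+:7](=[NH:1])[NH-:6].[CH:3]#[CH:5]>>C[N:7]1[NH:1][CH:3]=[CH:5][NH:6]1`: N1-C3 and N6-C5. As drawn, from left to right, this step is a 1,3-dipolar cycloaddition of an azimine to an alkyne. No bond is drawn as breaking outright: N1-N7 drops to a single bond, and C3-C5 goes from a triple bond to a double bond. The azimine is a chain of three nitrogens with N7 in the middle. N7 bears the methyl group and the formal plus charge; N6, at one end, bears the formal minus charge and one hydrogen; N1, at the other end, bears one hydrogen too. The alkyne is plain acetylene, with one hydrogen each on C3 and C5 and no substituent. The product is a five-membered ring running N7, N1, C3, C5, N6, with no formal charges. As its zero a barrier has the separated molecules; every barrier here is an electronic energy at B3LYP-D3(BJ)/def2-SVP; nothing was optimised in a solvent model: the gas-phase geometries are kept, and the energy in such a model is computed on them as they are. In the gas phase this step's barrier is 10.5 kcal/mol; in a conductor-like polarizable continuum model of toluene it is 12.3 kcal/mol; that makes a shift of +1.8 kcal/mol. In the class as counted, 406 steps, eight of ten shifts lie from +0.8 kcal/mol to +3.3 kcal/mol, around a median of +2.0 kcal/mol; this step, itself counted, lies within that span. Turning to a further step of this class, the class's rule gives that step's barrier in the conductor-like model of toluene as the one in the gas phase plus 2.0 kcal/mol; the margin on that is 1.3 kcal/mol (so far does the span reach from its median); that margin is on the change of medium alone; with 1.3 kcal/mol of margin on 2.0 kcal/mol, eight cases of ten share the sign of the shift, while its size runs from +0.8 kcal/mol to +3.3 kcal/mol. This step's barrier by the rule is 10.5 kcal/mol plus 2.0 kcal/mol, which is 12.5 kcal/mol; the calculation in the conductor-like model of toluene gives 12.3 kcal/mol, and that leaves 0.2 kcal/mol, inside the margin; with nothing added the gap would be 1.8 kcal/mol.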